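`O=[C:4]1[CH:1]=[C:8](C(F)(F)F)[C@@H:5]1Oc1ccccc1`

C4-C5 is the one bond that has to break in `O=[C:4]1[CH:1]=[C:8](C(F)(F)F)[C@@H:5]1Oc1ccccc1>>O=[C:4]=[CH:1]/[C:8](C(F)(F)F)=[CH:5]/Oc1ccccc1`, and no new pair of atoms has to bond. The rest is a change of order: C4-C1 rises to a double bond, C8-C5 rises to a double bond, and C1-C8 drops to a single bond. Read off the drawing, C4 carries the carbonyl oxygen, C5 the phenoxy group and C8 the trifluoromethyl group. The carbons C4, C1, C8 and C5 make up a four-membered ring on the left and an open chain on the right. The step drawn here, read from left to right, is an electrocyclic ring opening of a cyclobutenone to a vinylketene.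

What does a sceptic need to know before accepting any barrier for this step? First, where the structures came from. The saddle point and the minima on both sides were optimised at B3LYP-D3(BJ)/def2-SVP in the gas phase, and every other level here is a single point on those geometries. Second, where the count starts and in what kind of energy. Barriers are counted from the reactant at its lowest located minimum; unless something else is named they are given in electronic energy, in the gas phase, at B3LYP-D3(BJ)/def2-SVP. Third, what does changing the level do to the barrier, with the geometries kept?

In electronic energy in the gas phase, the change from B3LYP-D3(BJ)/def2-SVP to B3LYP/def2-SVP//B3LYP-D3(BJ)/def2-SVP moves the barrier, counted from the reactant at its lowest located minimum, by 0.1 kcal/mol, which counts as about the same. And what of PBE0-D3(BJ)/def2-TZVP, whose name holds another functional and another basis set? In electronic energy in the gas phase, the change from B3LYP-D3(BJ)/def2-SVP to PBE0-D3(BJ)/def2-TZVP//B3LYP-D3(BJ)/def2-SVP raises the barrier, counted from the reactant at its lowest located minimum, by 1.1 kcal/mol.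

A shift leaves the height itself open. How high, then, is the saddle point at each level? With the saddle point and the minima on both sides kept as optimised at B3LYP-D3(BJ)/def2-SVP, the barrier in electronic energy above the reactant at its lowest located minimum in the gas phase comes to 21.1 kcal/mol at B3LYP-D3(BJ)/def2-SVP, 21.2 kcal/mol at B3LYP/def2-SVP and 22.2 kcal/mol at PBE0-D3(BJ)/def2-TZVP.

One more thing has to be asked: where do the two ends of the step lie relative to each other, level by level? Taken in the same order, the step has a reaction energy of -7.1 kcal/mol in electronic energy between the separate, relaxed molecules of the two sides at B3LYP-D3(BJ)/def2-SVP in the gas phase. Beside it stands a reaction energy of -7.3 kcal/mol in electronic energy between the separate, relaxed molecules of the two sides at B3LYP/def2-SVP//B3LYP-D3(BJ)/def2-SVP in the gas phase. The third level brings a reaction energy of -3.8 kcal/mol in electronic energy between the separate, relaxed molecules of the two sides at PBE0-D3(BJ)/def2-TZVP//B3LYP-D3(BJ)/def2-SVP in the gas phase.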